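Here is the problem we put on the board. Take the step `C=[C:5](O)[CH2:3][N:6](C)[C:9](N)=O>>C[N:6]=[CH2:3].C=[C:5](O)[C:9](N)=O`, in which one molecule gives two. Unless something else is named, an energy here is an electronic energy at B3LYP-D3/TZVP in the gas phase, and a barrier is counted from the reactant as the data set optimised it on its own. The energies are the RGD1 data set's own, at B3LYP-D3/TZVP; the set assigned the saddle point to this reaction with a trained classifier and reports no path followed from it at a DFT level; bond orders and charges are ours, at B3LYP-D3(BJ)/def2-SVP on the data set's geometries. How high is the barrier, and what is the reaction energy?

We read the reactant `C=[C:5](O)[CH2:3][N:6](C)[C:9](N)=O` as it is drawn. C3 is a methylene carbon that sits between C5, the carbon of the vinyl group that carries the hydroxyl group, and N6, the nitrogen that carries a methyl group. N6 is also bonded to C9, the carbonyl carbon that holds the amino group. On the product side we find `C[N:6]=[CH2:3]` and `C=[C:5](O)[C:9](N)=O`. In the one, C3 and N6 are drawn with a double bond between them. In the other, C5 is bonded directly to C9.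

So we list the changes. C3-C5 breaks. N6-C9 breaks. C9-C5 forms. C3-N6 rises to a double bond. The four atoms C5, C3, N6 and C9 are the ones that matter, and at the saddle point the reacting atoms form a ring of four atoms.

Now the open questions. How are the four atoms spaced at the saddle point? For the geometry the calculation gives lengths of 2.47 Å for C9-C5 and 2.65 Å for C3-C5 and 1.56 Å for N6-C9 at the transition state. On the two contacts of C5: C3-C5 at the transition state, 2.65 Å, is longer than C9-C5, 2.47 Å.

What do the bond orders say about each bond there? We fix our terms: bond orders are Wiberg bond orders in the IAO basis and charges are IAO charges, at B3LYP-D3(BJ)/def2-SVP on the data set's geometries. For the carbon-carbon bond that breaks and for the carbon-nitrogen bond that breaks, the calculation finds that the bond order of C3-C5 at the transition state, 0.13, is smaller than that of N6-C9, 0.76. The new carbon-carbon contact shows a bond order of 0.21 for C9-C5 at the transition state, and the link inside the imine fragment shows a bond order of 1.69 for C3-N6.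

How far has each bond come, as a share of its own change? For the three in turn: C3-C5 stands at 87% of its change in bond order, N6-C9 stands at 34% of its change in bond order, and C9-C5 stands at 21% of its change in bond order. Which of them is further along? The calculation says that at the transition state, C3-C5 is further along than C9-C5, and that C3-C5 is further along than N6-C9 at the transition state. How even is the whole event? The calculation gives a synchronicity of 0.58 at the transition state. Where does the saddle point stand between the two sides? Here on average the three forming and breaking bonds stand at 47% of their change in bond order at the transition state, and this is a central transition state.

Where does the charge sit on the four ring atoms? The calculation puts -0.17 e on C5 at the transition state and 0.50 e on C9.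

That leaves the energies. How high is the climb? The calculation gives a 97.9 kcal/mol barrier in electronic energy at B3LYP-D3/TZVP in the gas phase (above the reactant as the data set optimised it on its own). How do the two sides compare? The calculation gives a reaction energy of 26.1 kcal/mol in electronic energy at B3LYP-D3/TZVP in the gas phase (between the molecules of the two sides, each as the data set optimised it on its own). And for the way back? The calculation gives a reverse barrier in electronic energy at B3LYP-D3/TZVP in the gas phase (above the separate products, each as the data set optimised it on its own) that comes to 71.8 kcal/mol.

In short: a barrier of 97.9 kcal/mol in electronic energy at B3LYP-D3/TZVP in the gas phase (above the reactant as the data set optimised it on its own); a reaction energy of 26.1 kcal/mol in electronic energy at B3LYP-D3/TZVP in the gas phase (between the molecules of the two sides, each as the data set optimised it on its own).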